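Every bond stays in place through the step in both molecules, each ring keeps all its substituents, and start and end carry one and the same drawing. The only change is the orientation of one ring against its partner. Case A, `c1(cc[c:5](-[c:3]2cn[nH:2][c:6]2-[c:4]2[c:8](O)cc(c[cH:1]2)O)cc1)O`, holds a pyrazole ring joined at C6 to C4 of a dihydroxyphenyl ring, and a third ring, a para-hydroxyphenyl group, enters the skeleton through C5. Case B, `C([C@@H](c1[cH:18][c:10](-[c:14]2[cH:17]ccc[c:16]2[OH:12])[c:13](c(c1)-c1[nH]c2c(cc(/C(=N/[H])N)cc2)n1)[OH:11])CC(O)=O)(=O)O`, is built on a biphenyl unit: C10 of a central benzene ring is bonded to C14 of an outer benzene ring. Its central ring also holds a benzimidazole, which ends in an amidine group, and a butanedioic acid side chain; both lie on positions away from the axis, beyond C13 and C18. In both molecules the moving part is a single bond between two aromatic ring carbons. In each the step is a biaryl-type turn through the plane. The difference at the axis lies in the rings it links: in case A a five-membered ring meets a six-membered ring, and in case B two six-membered rings meet. Structures and energies were computed with the neural network potential OrbMol v2. The atoms flanking each axis are the ones that pass one another, edge against edge, on the way from start to end. Around C6-C4 of case A, C3 bears an aryl ring, N2 bears a hydrogen, C8 bears a hydroxy group and C1 bears a hydrogen. In the flat form of case A C3 lines up with C1, and N2 with C8. At the top of the barrier the twist about C6-C4 of case A comes to 0°; it is about 30° in the starting form and about 30° in the final form. C5-C3 of case A turns as well on the way. At the top of the barrier, where C3 of case A meets C1, C5···H1 is down to 2.38 Å. Values are gas-phase electronic energy, measured from the starting form. The passage of these edges requires a climb of 1.4 kcal/mol to the saddle point for case A. One starting conformer of each molecule was followed. The end of case A lies at 0.1 kcal/mol against the start, which counts as level. The second molecule goes through the same kind of turn, with its own set of flanking atoms. Next to the axis of case B, C13 bears a hydroxy group, C18 bears a hydrogen, C16 bears a hydroxy group and C17 bears a hydrogen. At the top of the barrier C16 of case B faces C18 and C17 faces C13. At the top of the barrier the angle between the two ring planes of case B comes to 0°; it is about 55° in the starting form and about 55° in the final form. The torsion angle C16-C14-C10-C13 of case B measures 180° at the top of the barrier. Both edges of this passage bring a hydroxy group against the partner ring. Where C16 of case B passes C18, O12···H18 closes to 1.92 Å at the top of the barrier. On the edge where C17 of case B faces C13, the closest contact at the top of the barrier is H17···O11 at 1.95 Å. The axis and the ring angle beside it also respond to the passage. C14-C10 of case B is 1.49 Å in the starting form, 1.51 Å at the top of the barrier and 1.49 Å in the final form. At the top of the barrier the angle C16-C14-C10 of case B comes to 124°; it is 121° in the starting form and 121° in the final form. The whole passage demands a climb of 8.1 kcal/mol to the saddle point for case B. End minus start of case B is 0.1 kcal/mol, too little to call one the lower. Both energy profiles come from the same calculation. The potential imitates ωB97M-V/def2-TZVPD. Placing the two climbs side by side gives one figure. The barrier of case B is 6.7 kcal/mol higher than that of case A. The comparison spans two separate skeletons, with different rings and different substituents throughout. These are different molecules, so a gap in barrier need not come from the axis alone. The paths described here are specific to this calculation as well. Each molecule has one located transition state here, and more may exist.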